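`CC(C)(C)[CH:9]=[N+:6]=[N-:7].C[C:2]#[C:8]c1ncco1`

Take the ring of five atoms in which the bonds change: C9, N6, N7, C8 and C2. Nothing about it is to be taken on trust, and the drawing is the place to begin. The reaction as drawn is `CC(C)(C)[CH:9]=[N+:6]=[N-:7].C[C:2]#[C:8]c1ncco1>>CC(C)(C)[C@@H:9]1[N:6]=[N:7][C:8](c2ncco2)=[C:2]1C`. The step drawn here, read from left to right, is a 1,3-dipolar cycloaddition of a diazo compound to an alkyne.

What does the drawing itself commit to? On the left, C9 carries a hydrogen and a tert-butyl group and is doubly bonded to N6, and N6 is doubly bonded to N7, the end atom of the chain. In the other partner, C2 carries a methyl group, C8 carries a five-membered ring holding one nitrogen and one oxygen, and C2-C8 is drawn as a triple bond. On the right, C9, N6, N7, C8 and C2 stand in one five-membered ring, with the tert-butyl group still on C9, the methyl group still on C2 and the other ring still on C8.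

Two new bonds are demanded: C9-C2 forms and N7-C8 forms. C9-N6 drops to a single bond. C2-C8 is drawn double in the ring on the right. N6-N7 is drawn double on both sides. The drawing settles which atoms join; how they join is for the calculation to say.

The setting, unless another is named: electronic energy, B3LYP-D3(BJ)/def2-SVP, the gas phase, with a barrier measured from the complex of the two partners. By bond order is meant the Wiberg bond order in the IAO basis, by charge the IAO charge.

Take the pair C9 and C2, and the pair N7 and C8: how far apart do they stand? 1% of the way along the stretch of the path in which the bonds change, the electronic energy at B3LYP-D3(BJ)/def2-SVP in the gas phase lies 13.1 kcal/mol above the complex of the two partners; C9-C2 measures 2.66 Å (bond order 0.07), N7-C8 measures 2.69 Å (0.04).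

Where does the transition state lie? The transition state comes at 33% of the stretch of the path in which the bonds change.

And judged by the bond orders? Early or late is judged here by the bond orders: on average the two forming bonds have come 26% of their way at the transition state (early under 40%, late over 60%), which makes it early; the place on the way, in per cent of the stretch, is a second measure.

How high is the transition state? The calculation gives a 20.0 kcal/mol barrier above the complex of the two partners, in electronic energy at B3LYP-D3(BJ)/def2-SVP in the gas phase. Beside it stands a 21.2 kcal/mol barrier above the complex of the two partners, in electronic energy at ωB97M-V/def2-TZVP//B3LYP-D3(BJ)/def2-SVP in the gas phase.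

Do C9-C2 and N7-C8 change together, or one after the other? Along the path N7-C8 lags behind C9-C2.

At what places on the stretch does each of them reach the midpoint of its change? C9-C2 reaches half of its change at 45% of the stretch of the path in which the bonds change, and N7-C8 reaches half of its change at 60% of that stretch. Along the path the bonds change in one stage.

Now look again at C9-C2 and N7-C8, past the transition state: what do they measure there, and where does the energy stand? 76% of the way along the stretch of the path in which the bonds change, the electronic energy at B3LYP-D3(BJ)/def2-SVP in the gas phase lies 9.7 kcal/mol below the complex of the two partners; C9-C2 measures 1.69 Å (bond order 0.90), N7-C8 measures 1.87 Å (0.73). The point at 76% of that stretch is not the path's end: its energy stands 40.0 kcal/mol above the minimum at the product end of the path. The step carries a reaction energy of -49.7 kcal/mol between the minima at the two ends of the path, in electronic energy at B3LYP-D3(BJ)/def2-SVP in the gas phase.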